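How high is the barrier when a ring carbon carrying an unpaired electron closes onto the allyl group beside it?

The reaction as drawn: `N(c1[c:5]c(c(/N=C(/Nc2c(OC)cc(OC)c(c2)Cl)S)cc1OC)OC)(C(c1occc1)=O)C[CH:6]=[CH2:7]>>COc1cc(c(Cl)cc1N/C(=N/c1cc(c2[c:5](c1OC)[CH2:7][CH:6]CN2C(c1occc1)=O)OC)S)OC`.

Read left to right, the step is a six-membered ring closure by an aryl radical on an allyl group.

Which bonds change? C5 is the ring carbon that lacks its hydrogen and carries the unpaired electron, and C7 is the terminal methylene carbon of the allyl group. The new bond C7-C5 forms, and C7-C6 turns into a single bond. In the product, the unpaired electron stands on C6.

What stands next to the reacting atoms? The allyl group hangs on a nitrogen that also bears a carbonyl group carrying a furan ring, and that nitrogen is bonded to the aromatic carbon next to C5. On the other side of C5 stands a ring carbon with a methoxy group.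

How close are C7 and C5 in the transition state, and how much has C7-C6 stretched there? The transition state has C7-C5 at 2.30 Å at the transition state and C7-C6 measuring 1.35 Å in the transition structure. Beside that picture, the reactant has a C7-C6 distance of 1.32 Å at the path's start. The product has C7-C5 of length 1.51 Å at the product end of the path and C7-C6 measuring 1.49 Å at the end of the path.

What does the climb to that transition state cost, and where does the step finish? For every energy below: energies are gas-phase free energy (low modes treated after Grimme, 1 atm and 298 K), measured from the minimum on the reactant side.

The origin of both energies and geometries is OrbMol v2 (a neural network potential).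

Closing the ring takes a barrier that comes to 6.4 kcal/mol. For the step as a whole, the computation returns a reaction energy that comes to -35.9 kcal/mol between the two end minima. One initial conformer underlies the barrier. The potential was trained to match ωB97M-V/def2-TZVPD.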